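On seeing the two structures, the forecaster thought of a carbamoyl group handed over from nitrogen to carbon inside one molecule. The reactant is `C/[CH:2]=[C:7](/O)[N:8](C)[C:3](N)=O` and the product is `C/[N:8]=[C:7](\O)[CH:2](C)[C:3](N)=O`. Reading the drawings side by side, the carbonyl carbon C3 sits on N8 in the reactant and on C2 in the product. C3-N8 breaks and C2-C3 forms. Between the same two drawings C2-C7 drops to a single bond, and C7-N8 rises to a double bond. The four reacting atoms, N8, C7, C2 and C3, make up a ring of four at the transition state.

The forecaster reasoned that a shift of an acyl group around such a four-membered ring would have no good orbital arrangement, so the barrier should be high. It reasoned that C2 would act as a nucleophile and C3 as an electrophile, which should help somewhat. The hydroxyl group on C7 was thought to add electron density to the alkene. In the forecaster's view the amino group on C3 would stabilise the carbonyl group, so bending C3 toward a tetrahedral shape should cost extra energy. The forecaster judged the two methyl groups to be spectators.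

On the position of the transition state, the forecaster argued that the two sides should be alike in stability, and it concluded that the transition state would be central. For the lengths, the forecaster expected the forming carbon-carbon bond to be long in a ring of four. It expected the breaking carbon-nitrogen bond to be stretched as well, though to a smaller length than the carbon-carbon one, since the forecaster thought a carbon-nitrogen single bond would begin the shorter of the two.

Now to what the calculation gives, geometry before energy. The saddle point shows 1.57 Å for C3-N8 and 2.09 Å for C2-C3 at the transition state. A word on terms: by bond order is meant the Wiberg bond order in the IAO basis, by charge the IAO charge, at B3LYP-D3(BJ)/def2-SVP on the data set's geometries. For the two bonds as drawn, the calculation gives a bond order of 0.73 for C3-N8 at the transition state and a bond order of 0.41 for C2-C3. For the other two sides of the ring it gives a bond order of 1.14 for C2-C7 and a bond order of 1.49 for C7-N8. On how far each has come: C3-N8 stands at 33% of its change in bond order, and C2-C3 stands at 43% of its change in bond order. As an average, the two forming and breaking bonds have made 38% of their change in bond order on average. The charges at the migrating carbon and its new partner come out as C3 with a charge of 0.48 e and C2 with a charge of -0.36 e, and the calculation leaves N8 with a charge of -0.15 e.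

The next question is how high the saddle point lies. For the energies, the level is B3LYP-D3/TZVP in the gas phase and the energies are given in electronic energy, unless something else is named; a barrier is counted from the reactant as the data set optimised it on its own. Bond orders and charges are ours, at B3LYP-D3(BJ)/def2-SVP on the geometries of the RGD1 data set; the energies are that set's own, at B3LYP-D3/TZVP; the set assigned the saddle point to this reaction with a trained classifier, and it reports no path followed from it at a DFT level. The data set lists this step in the opposite direction: the side told here as the reactant is the one that it lists as the product, and the barrier told here is counted from the data set's own energies of the saddle point and of that side. The calculation gives a barrier of 55.0 kcal/mol in electronic energy at B3LYP-D3/TZVP in the gas phase (above the reactant as the data set optimised it on its own). Between the two sides it gives a reaction energy in electronic energy at B3LYP-D3/TZVP in the gas phase (between the molecules of the two sides, each as the data set optimised it on its own) that comes to -8.7 kcal/mol. At this level the calculation puts the two sides further apart in stability than was forecast, with the product the more stable. For the way back it gives a reverse barrier in electronic energy at B3LYP-D3/TZVP in the gas phase (above the product as the data set optimised it on its own) that comes to 63.7 kcal/mol.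

That leaves the verdicts, item by item. On the height of the barrier: the blind forecast of 42.0 kcal/mol for the barrier in electronic energy at B3LYP-D3/TZVP in the gas phase (above the reactant as the data set optimised it on its own) lies 13.0 kcal/mol under the calculated value. On where the transition state stands: the blind forecast that the transition state would be central does not hold: the transition state is early. On the breaking bond: the blind forecast of 1.95 Å for C3-N8 at the transition state is 0.38 Å longer than the calculated value. On the forming bond: the forecast of 2.10 Å for C2-C3 is 0.01 Å longer than the calculated value and counts as a hit.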